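`c1(c[c:5]([c:3]([cH:2]c1)-[n:7]1[n:8]cc[c:1]1[O:9]CC(=O)Nc1c(cc(cc1)-c1ccc(CC(=O)O)cc1)Cl)[Cl:6])C`

Begin with the bond N7-C3, the single bond that ties a pyrazole ring to a benzene ring. `c1(c[c:5]([c:3]([cH:2]c1)-[n:7]1[n:8]cc[c:1]1[O:9]CC(=O)Nc1c(cc(cc1)-c1ccc(CC(=O)O)cc1)Cl)[Cl:6])C` Read the drawing outward from that bond. At N7, the pyrazole ring holds N8 on one side and C1 on the other. At C3, the benzene ring holds C2 and C5, and a methyl group sits across that ring from C3. From O9 a long tail runs away: a methylene, an amide, then a chlorinated benzene ring joined to a further benzene ring that ends in an acetic acid group. Both ends of the motion are drawn alike, and no bond forms or breaks along the way. What happens here is a turn about the bond linking two aromatic rings, by way of the flat form. What flanks the bond on each side? Next to the axis, C5 bears a chlorine, C2 bears a hydrogen, C1 bears an ether oxygen and N8 is bare. Behind both energies and geometries stands the neural network potential OrbMol v2. Now hold the benzene ring still in your mind and let the pyrazole ring spin about the bond, carrying the tail with it. The drawing gives you the connections, yet it leaves open the angle between the rings, the contacts in the passage and the cost. Which atoms meet on the way? Going through the plane brings C1 past C2 and N8 past C5. How far do the rings swing? The twist about N7-C3 reads 1° at the saddle, against about 65° in the first minimum and about 65° in the second minimum. The torsion C1-N7-C3-C5 measures -179° at the saddle. How tight do those meetings become? Where C1 passes C2, O9···H2 closes to 2.02 Å at the transition state. Where N8 passes C5, the nearest approach is N8···Cl6 at 2.83 Å. Does the frame around the bond give way? N7-C3 is 1.43 Å at the saddle, against 1.42 Å in the first minimum and 1.42 Å in the second minimum. At the transition state the angle N8-N7-C3 comes to 120°; it is 122° in the first minimum and 121° in the second minimum. Now turn to the energies. Gas-phase electronic energy is meant, counted from the first minimum. The whole passage takes a climb of 10.0 kcal/mol to the saddle point. The path was traced from one initial conformer. And how do the two ends compare? The end minus the start is 0.6 kcal/mol, too little to call one the lower. The potential imitates ωB97M-V in def2-TZVPD. What about the other route, with the partners exchanged? The passage with C1 facing C5 was not computed.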